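In `COC[C:5]1=[CH:3][CH2:8][S:6](=O)(=O)[C@H:9]1C>>COC/[C:5]([CH:3]=[CH2:8])=[CH:9]\C.O=[S:6]=O` the bonds that have to be broken are C8-S6 and C9-S6, and no bond has to be made between atoms that start apart. The step drawn here, read from left to right, is a cheletropic loss of sulfur dioxide from a 3-sulfolene to a diene. The reactant is a five-membered ring of four carbon atoms and one sulfur atom, read round as C5, C3, C8, S6 and C9. S6 is joined to C8 and C9 and carries two oxygen atoms, each drawn with a double bond; these two sulfur-oxygen bonds are drawn alike on both sides of the arrow. The one carbon-carbon double bond of the ring is C3-C5. C3 bears one hydrogen and no substituent, and C8 is a methylene carbon with two hydrogens. The substituents stand on the other two ring carbons. C5 carries a methoxymethyl group, and C9, the one stereocentre of the reactant, carries a methyl group and one hydrogen. Of the two carbons bonded to sulfur, C8 is thus unsubstituted and C9 bears the methyl group. The ring opens at C8-S6 and at C9-S6, and S6 departs with its two oxygen atoms as sulfur dioxide, `O=S=O`. C8-C3 rises to a double bond, C5-C9 rises to a double bond, and C3-C5 drops to a single bond. The open-chain diene `[CH2:8]=[CH:3]/[C:5](=[CH:9]/C)COC` has C8 as a terminal methylene end, and C9 is no longer a stereocentre: the C5-C9 double bond is drawn with the methyl group on C9 and the methoxymethyl group on C5 on the same side. Both barriers are electronic energies in the gas phase, counted from the reactant at its lowest located minimum, on geometries from B3LYP-D3(BJ)/def2-SVP. This step's barrier is 19.6 kcal/mol at B3LYP-D3(BJ)/def2-SVP and 34.3 kcal/mol at ωB97M-V/def2-TZVP: it moves by +14.7 kcal/mol. Of its class 477 steps are computed alike: for them that move has a median of +14.2 kcal/mol, and eight of ten lie between +13.2 kcal/mol and +15.4 kcal/mol: this step lies inside that span. In eight of ten or more of these steps the class's median, added to the barrier at B3LYP-D3(BJ)/def2-SVP, gave the barrier at ωB97M-V/def2-TZVP to within 1.2 kcal/mol: on a next step of the class computed alike allow for that much. Held against this step: the sum, 33.8 kcal/mol, lies 0.5 kcal/mol from the barrier at ωB97M-V/def2-TZVP, 34.3 kcal/mol: inside the allowance.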